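`COC(=O)C[C:5]#[N+:2][S-:1].c1cc([C:8]#[CH:4])ccn1>>COC(=O)C[c:5]1[n:2][s:1][cH:4][c:8]1-c1ccncc1`

`COC(=O)C[C:5]#[N+:2][S-:1].FC(F)(F)[C:8]#[CH:4]>>COC(=O)C[c:5]1[n:2][s:1][cH:4][c:8]1C(F)(F)F`

The pair shown is made of two reactions of a single class: from left to right as drawn, a 1,3-dipolar cycloaddition of a nitrile sulfide to an alkyne each time.

One group separates the two reactions: the 4-pyridyl member carries a 4-pyridyl ring on C8, and the trifluoromethyl member carries a trifluoromethyl group on that atom. On the left-hand side of each member stand two molecules. One is the same nitrile sulfide in both: a methyl ester whose methylene carbon is bonded to C5, with C5 triply bonded to N2, a positive formal charge on N2, and a negative one on S1, which is bonded to N2. The other is the alkyne: C8 and C4 are joined by a triple bond, C4 is the terminal carbon with its hydrogen, and C8 bears the group. On the right-hand side of each member stands one molecule with a five-membered ring. The ring runs S1, N2, C5, C8, C4 and back to S1. Two bonds are new in both members: C5-C8 and S1-C4. No pair of bonded atoms comes apart. C5-N2 and C8-C4 are triple on the left-hand side and ring bonds on the right-hand side, double when the ring is written with alternating bonds. The formal charges on N2 and S1 are gone. The changed group sits directly on C8, an atom whose bonds change, on both sides of each reaction. In the ring, C8 is the atom between C5 and C4.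

Reaction energies are ranked with their signs, the more negative being the lower, and not ranked at 1.0 kcal/mol or less apart; the same structures, those optimised at B3LYP-D3(BJ)/def2-SVP, are used at both levels; the reaction energies compared are electronic ones, for the gas phase; either member's reaction energy is a difference between the separate, relaxed molecules of the two sides: right-hand side less left-hand side. At M06-2X/def2-TZVP the reaction energy of the 4-pyridyl member is -82.8 kcal/mol and that of the trifluoromethyl member -89.2 kcal/mol; the two differ by 6.4 kcal/mol, with the trifluoromethyl member the lower. At ωB97M-V/def2-TZVP the 4-pyridyl member shows a reaction energy of -89.7 kcal/mol, the trifluoromethyl member one of -95.4 kcal/mol; the two differ by 5.7 kcal/mol, with the trifluoromethyl member the lower. Subtracting the 4-pyridyl member's reaction energy from the trifluoromethyl member's gives the energy of a formal exchange: the trifluoromethyl member's reaction forwards, the 4-pyridyl member's backwards. From M06-2X/def2-TZVP to ωB97M-V/def2-TZVP, -6.9 kcal/mol is the shift of the 4-pyridyl member's reaction energy and -6.2 kcal/mol that of the trifluoromethyl member's; the difference was -6.4 kcal/mol and becomes -5.7 kcal/mol: a change of 0.7 kcal/mol. For this class the count runs over 363 pairs, which draw on 281 reactions: 0.2 kcal/mol is the median size of a difference's change, 7.0 kcal/mol that of a reaction energy's shift; in eight pairs out of ten the change is 0.6 kcal/mol or less; a lower member can be named at M06-2X/def2-TZVP in 195 pairs: at ωB97M-V/def2-TZVP the same member is lower in 185, the other in none, and the call is too close in 10; this pair is part of that count. Looking ahead to the next pair of this class, estimate the difference at ωB97M-V/def2-TZVP by the one at M06-2X/def2-TZVP; eight times out of ten the two lie within 0.6 kcal/mol; the ranking is kept in 185 of 195 ranked pairs; one reaction energy alone shifts by 7.0 kcal/mol in the median, at least double the 0.2 kcal/mol of a difference; what is measured is the change of level, not the error of either level. The rule, applied to this pair, misses by 0.7 kcal/mol, outside the 0.6 kcal/mol allowed; the trifluoromethyl member stays the lower member, at M06-2X/def2-TZVP and at ωB97M-V/def2-TZVP.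

How often such an estimate holds was counted on some computed cases of the class; for further cases it may hold less often.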